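`Cl[C:5]1=[CH:2]CC[CH:9]=[CH:6]1.C[C:7]#[C:1]C#N`

Six atoms make up the ring in which the bonds change: C2, C5, C6 and C9 of one molecule, C7 and C1 of the other. The step as drawn is `Cl[C:5]1=[CH:2]CC[CH:9]=[CH:6]1.C[C:7]#[C:1]C#N>>C[C:7]1=[C:1](C#N)[C@H:9]2CC[C@@H:2]1[C:5](Cl)=[CH:6]2`. As drawn, from left to right, this step is a Diels-Alder reaction with an alkyne as the dienophile.

The first reactant is a six-membered carbon ring with one chlorine atom. Its two double bonds are C2-C5 and C6-C9, linked through the single bond C5-C6, and the other two ring atoms are methylene groups. The chlorine stands on C5, an inner carbon of the diene; C2 and C9 are the diene's ends, with one hydrogen on each. The second reactant is a nitrile with a carbon-carbon triple bond, C7-C1: C7 bears a methyl group, C1 the cyano group. Two bonds form. C2-C7 joins the methyl-bearing alkyne carbon to the diene end beside the chlorine-bearing carbon, and C9-C1 joins the cyano-bearing alkyne carbon to the other diene end. C2-C5 drops to a single bond, C6-C9 drops to a single bond, and C5-C6 rises to a double bond. C7-C1 is a double bond on the product side, where the reactant has a triple bond. The product is one bicyclic molecule with C2 and C9 as bridgeheads, each drawn as a stereocentre. Three bridges span them: C7-C1, C5-C6 and the two methylene groups.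

In this class two molecules become one; the geometries, the harmonic frequencies and the energies all come from one level, B3LYP-D3(BJ)/def2-SVP in the gas phase; a reaction energy here is the product side's energy less the reactant side's, taken between the separate, relaxed molecules of the two sides; 298.15 K, every species an ideal gas at 1 atm. A correction of +17.7 kcal/mol leads from this step's reaction energy of -51.3 kcal/mol in electronic energy to -33.6 kcal/mol in free energy. By itself the entropy term is +14.2 kcal/mol: of two molecules' translation and rotation only one molecule's is left in the product; beside the entropy term stands +3.5 kcal/mol of zero-point energy and thermal enthalpy. Across all classes, over 22,021 computed steps in which two molecules become one (none larger than 28 non-hydrogen atoms), +18.1 kcal/mol is the median correction, and from +16.1 kcal/mol to +19.7 kcal/mol lie four in five; without a class to go by, the estimate is the electronic reaction energy plus 18.1 kcal/mol, give or take 2.0 kcal/mol. That count is mostly of cycloadditions, though, and a whole class of any kind can lie outside its margin, often at about 15 kcal/mol. +16.6 kcal/mol is the median correction of 121 counted steps of this one class; four in five of them lie from +15.6 kcal/mol to +19.0 kcal/mol; this step lies inside that range. The reaction energy in free energy of a further step of this class is estimated by its electronic reaction energy plus 16.6 kcal/mol, the margin being 2.4 kcal/mol, as far as that range reaches from the median; it is the correction's spread that the margin measures: how accurate the reaction energy is at this level is another matter. Worked on this step, the rule by the count of molecules gives -33.2 kcal/mol; computed: -33.6 kcal/mol; 0.4 kcal/mol apart, inside the count's margin of 2.0 kcal/mol. The class's rule, worked likewise: -51.3 kcal/mol plus 16.6 kcal/mol gives -34.7 kcal/mol, 1.1 kcal/mol from the computed -33.6 kcal/mol, inside the class's margin of 2.4 kcal/mol; of the two the rule by the count of molecules lands nearer.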